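I start at the reactant end of the path, with both molecules exactly as drawn: `c1ccc([C:8]#[N+:9][CH2-:6])cc1.Fc1ccccc1[C:4]#[CH:1]>>Fc1ccccc1[C:4]1=[CH:1][C:8](c2ccccc2)=[N:9][CH2:6]1`.

On the left stands `c1ccc([C:8]#[N+:9][CH2-:6])cc1`. It is a short chain of three atoms hanging off a phenyl ring. C8 carries the phenyl ring and is triple-bonded to N9, N9 holds the formal positive charge, and C6 is a methylene end with the formal negative charge. Beside it stands `Fc1ccccc1[C:4]#[CH:1]`, a terminal alkyne. C4 carries the fluorophenyl group, with the fluorine ortho to the alkyne, and C1 carries a hydrogen.

Now compare the two sides of the arrow. Two new bonds form, C8-C1 and C6-C4. The bond C1-C4, triple on the left, is a double bond on the right, and the same goes for C8-N9. The product, `Fc1ccccc1[C:4]1=[CH:1][C:8](c2ccccc2)=[N:9][CH2:6]1`, holds a five-membered ring with one nitrogen in it, and it is drawn with no formal charges. Reading round that ring gives C4, C1, C8, N9 and C6. The phenyl ring stays on C8, the fluorophenyl group stays on C4, and C6 is the ring's methylene group, bonded to N9 and C4.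

The step drawn here, read from left to right, is a 1,3-dipolar cycloaddition of a nitrile ylide to an alkyne.

Anyone planning to make this ring wants two things from a calculation: the height of the climb, and where its top lies. Numbers need a convention. Unless something else is named, an energy here is an electronic energy at B3LYP-D3(BJ)/def2-SVP in the gas phase, and a barrier is counted from the complex of the two partners. The bond orders are of Wiberg's kind, in the IAO basis and the charges are IAO charges.

The atoms to watch along the path are C8 and C1, and C6 and C4. At 2% of the stretch of the path in which the bonds change the electronic energy at B3LYP-D3(BJ)/def2-SVP in the gas phase is 6.5 kcal/mol above the complex of the two partners, with C8-C1 at 2.62 Å (bond order 0.08), C6-C4 at 3.03 Å (0.04).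

Where does the transition state lie? The transition state lies at 29% of the stretch of the path in which the bonds change.

How high is the climb to that point? The climb comes out as a barrier in electronic energy above the complex of the two partners at B3LYP-D3(BJ)/def2-SVP in the gas phase that comes to 8.9 kcal/mol. Beside it stands a barrier in electronic energy above the complex of the two partners at ωB97M-V/def2-TZVP//B3LYP-D3(BJ)/def2-SVP in the gas phase that comes to 11.5 kcal/mol.

How far has the making of the two new bonds come at that point? The two forming bonds have made 18% of their change in bond order at the transition state, on average: by that measure (under 40% early, over 60% late) it is early; where it lies on the way, in per cent of the stretch, is another measure.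

The path runs in one stage.

What do C8-C1 and C6-C4 look like at the close of the stretch in which the bonds change? At 100% of the stretch of the path in which the bonds change the electronic energy at B3LYP-D3(BJ)/def2-SVP in the gas phase is 66.4 kcal/mol below the complex of the two partners, with C8-C1 at 1.58 Å (bond order 1.04), C6-C4 at 1.57 Å (0.97). At 100% of that stretch the path is not yet at its end: the energy there lies 23.3 kcal/mol above the minimum at the product end of the path. For the step as drawn, the calculation gives a reaction energy of -89.7 kcal/mol in electronic energy between the minima at the two ends of the path at B3LYP-D3(BJ)/def2-SVP in the gas phase.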